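`C[C:6]1=[N+:4]([O-:3])CCC1.COC[C:7]#[C:8]C`

The ring of five atoms in which the bonds change at the transition state runs through C6, N4, O3, C8 and C7 in the reaction `C[C:6]1=[N+:4]([O-:3])CCC1.COC[C:7]#[C:8]C>>COC[C:7]1=[C:8](C)[O:3][N:4]2CCC[C@@:6]21C`. As drawn, from left to right, this step is a 1,3-dipolar cycloaddition of a nitrone to an alkyne. The cyclic partner brings C6, N4 and O3, with a methyl group on C6, a positive formal charge on N4 and a negative one on O3; the open-chain partner brings the triple bond between C7 and C8, with a methoxymethyl group on C7 and a methyl group on C8. Two bonds form, C6-C7 and O3-C8, while C6-N4 drops to a single bond and C7-C8 drops to a double bond. The drawn product holds two fused five-membered rings.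

This one saddle point can be quoted as several numbers. How high is it, and in which kind of energy? From which starting point is the climb counted?

A convention comes first: unless something else is named, an energy here is an electronic energy at ωB97M-V/def2-TZVP on geometries from B3LYP-D3(BJ)/def2-SVP in the gas phase and a barrier is counted from the separated molecules. On this convention the saddle point stands at a barrier of 13.7 kcal/mol above the separated molecules, in electronic energy at ωB97M-V/def2-TZVP//B3LYP-D3(BJ)/def2-SVP in the gas phase. Vibrational terms enter step by step from here. Zero-point energy is the first of them, and the count comes to a barrier of 14.9 kcal/mol above the separated molecules, in electronic energy with zero-point energy at ωB97M-V/def2-TZVP//B3LYP-D3(BJ)/def2-SVP in the gas phase. The enthalpy of activation is the difference in enthalpy between the transition state and the starting point of the count. For this step the figure is a barrier of 14.3 kcal/mol above the separated molecules, in enthalpy at ωB97M-V/def2-TZVP//B3LYP-D3(BJ)/def2-SVP in the gas phase. Free energy is the next kind, and here the calculation arrives at a barrier of 29.1 kcal/mol above the separated molecules, in free energy (harmonic, 1 atm) at ωB97M-V/def2-TZVP//B3LYP-D3(BJ)/def2-SVP in the gas phase. The treatment of the low modes is the next choice, and it brings a barrier of 29.2 kcal/mol above the separated molecules, in free energy (low modes after Grimme, 1 atm) at ωB97M-V/def2-TZVP//B3LYP-D3(BJ)/def2-SVP in the gas phase. The standard state is the last choice on this route, and it leads to a barrier of 27.3 kcal/mol above the separated molecules, in free energy (harmonic, 1 M) at ωB97M-V/def2-TZVP//B3LYP-D3(BJ)/def2-SVP in the gas phase. With the low modes handled as in the step before, the same change of standard state brings a barrier of 27.3 kcal/mol above the separated molecules, in free energy (low modes after Grimme, 1 M) at ωB97M-V/def2-TZVP//B3LYP-D3(BJ)/def2-SVP in the gas phase.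

All of these barriers start from the separated molecules. The two partners also meet in a complex, the minimum at the reactant end of the path, and that minimum is a starting point of its own. There the calculation finds a barrier of 20.9 kcal/mol above the complex of the two partners, in electronic energy at ωB97M-V/def2-TZVP//B3LYP-D3(BJ)/def2-SVP in the gas phase. The last free energy above, taken from this zero, is a barrier of 22.9 kcal/mol above the complex of the two partners, in free energy (low modes after Grimme, 1 M) at ωB97M-V/def2-TZVP//B3LYP-D3(BJ)/def2-SVP in the gas phase. How far apart do the two zeros lie? Counted from the complex of the two partners the barrier in electronic energy at B3LYP-D3(BJ)/def2-SVP in the gas phase is 9.3 kcal/mol higher than counted from the separated molecules. The depth of the complex is no sharp number here: in a double-zeta basis close partners borrow each other's basis functions, and that lowers both the complex and the transition state by a few kcal/mol against the separated molecules.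

Where does the step lead? The step has a reaction energy that comes to -41.1 kcal/mol between the minima at the two ends of the path, in electronic energy at ωB97M-V/def2-TZVP//B3LYP-D3(BJ)/def2-SVP in the gas phase. The same path has a reaction energy that comes to -37.8 kcal/mol between the minima at the two ends of the path, in electronic energy at B3LYP-D3(BJ)/def2-SVP in the gas phase.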